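`N/[C:7]([O:4][CH:5]=O)=[CH:9]\O`

An amino group and a formyloxy group share C7 of the reactant, and C9, the other end of the carbon-carbon double bond, bears a hydroxyl group and one hydrogen: `N/[C:7]([O:4][CH:5]=O)=[CH:9]\O>>N[C:7](=[O:4])[C@H:9](O)[CH:5]=O`. The class of this step gathers steps that start from one molecule, drawn from a public data set and recomputed alike, in each of which, as here, a carbon-carbon bond forms, a carbon-oxygen bond breaks, a carbon-oxygen single bond becomes a double bond and a carbon-carbon double bond becomes a single bond. The class takes in which changing bonds share an atom and leaves out all else in a structure; in size the members go up to 10 non-hydrogen atoms. The reactant is the formate ester of an enol: O4 links C7 to the formyl carbon C5, which carries one hydrogen and a doubly bonded oxygen. As drawn, the hydroxyl group on C9 stands on the same side of the double bond as the amino group, and the formyloxy group on the same side as the hydrogen of C9. The formyl group passes from O4 to C9: C5-O4 breaks and the new bond C5-C9 forms; C7-O4 rises to a double bond and C7-C9 drops to a single bond. At the saddle point C5, O4, C7 and C9 form a ring of four atoms. The product is a primary amide that also holds an aldehyde: O4 is the amide oxygen on C7, and C9, which links C7 to the formyl group, is a new stereocentre, drawn as a single configuration. Electronic energies in the gas phase, barriers from the minimum at the reactant end of the path; both levels on geometries from B3LYP-D3(BJ)/def2-SVP. This step's barrier is 37.8 kcal/mol at M06-2X/def2-TZVP and 35.4 kcal/mol at ωB97M-V/def2-TZVP: it moves by -2.4 kcal/mol. The class's own record, 82 steps computed alike: a median move of -3.0 kcal/mol, eight of ten from -3.8 kcal/mol to -1.1 kcal/mol: this step lies inside that span. The barrier at ωB97M-V/def2-TZVP of a next step computed alike is estimated by its barrier at M06-2X/def2-TZVP with the class's median added, give or take 1.9 kcal/mol: the sum lay that near in eight of ten or more of the steps counted. For this step the sum of 37.8 kcal/mol and the median is 34.8 kcal/mol; the barrier at ωB97M-V/def2-TZVP is 35.4 kcal/mol, 0.6 kcal/mol away, within the allowance; without the median the distance is 2.4 kcal/mol. The 82 steps counted include this step.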